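Study notes, nitrone plus terminal alkyne. One partner is `COc1cccc(/[CH:4]=[N+:6](/C)[O-:5])c1`. C4 carries one hydrogen and the aryl ring with its methoxy group, and a double bond ties C4 to N6. N6 carries a methyl group and O5, with a formal plus charge on N6 and a formal minus charge on O5. The other partner is `FC(F)[C:2]#[CH:7]`. C2 carries the difluoromethyl group, C7 carries one hydrogen, and a triple bond joins the two. That leaves one substituted end and one bare end on the alkyne, and two ends on the nitrone to receive them, C4 and O5.

Two pairings are possible. The substituted carbon at carbon path is `COc1cccc(/[CH:4]=[N+:6](/C)[O-:5])c1.FC(F)[C:2]#[CH:7]>>COc1cccc([C@@H:4]2[N:6](C)[O:5][CH:7]=[C:2]2C(F)F)c1`: C4-C2 forms and O5-C7 forms, giving `COc1cccc([C@H:4]2[C:2](C(F)F)=[CH:7][O:5][N:6]2C)c1`. The difluoromethyl group then stands on the ring carbon bonded to C4, and the ring carbon bonded to O5 has a hydrogen. The substituted carbon at oxygen path is `COc1cccc(/[CH:4]=[N+:6](/C)[O-:5])c1.FC(F)[C:2]#[CH:7]>>COc1cccc([C@H:4]2[N:6](C)[O:5][C:2](C(F)F)=[CH:7]2)c1`: C4-C7 forms and O5-C2 forms, giving `COc1cccc([C@@H:4]2[CH:7]=[C:2](C(F)F)[O:5][N:6]2C)c1`. Here the group stands on the ring carbon bonded to O5, and the ring carbon bonded to C4 has the hydrogen. Both products hold a five-membered ring of C4, N6, O5, C2 and C7. In both, C4-N6 drops to a single bond, and the C2-C7 triple bond is a double bond in the ring. The two paths differ only in which alkyne carbon meets which nitrone end.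

Which pairing should have the lower barrier? The forecaster reasoned that joining C4 to the bare end C7 would keep the difluoromethyl group away from the aryl ring at the transition state. The forecaster judged that the difluoromethyl group would pull electrons only moderately. The forecaster pictured the nitrone as a nucleophilic dipole, but mistakenly took its highest filled orbital to be concentrated on C4, when in a nitrone that orbital is largest on the oxygen. It expected the largest lobe of the empty orbital of the alkyne to lie on C7. From that mistaken picture of the nitrone, the forecaster argued that the opposite pairing would compete only with a group strong enough to invert the polarization of the alkyne, which is probably wrong too, as a stronger acceptor would reinforce that polarization. The forecaster expected that both lines of reasoning would point the same way, with C4 bonding to C7 and O5 bonding to C2. The forecaster expected that the substituted carbon at oxygen path would have the lower barrier.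

What follows is electronic energy at ωB97M-V/def2-TZVP on geometries from B3LYP-D3(BJ)/def2-SVP in the gas phase, with each barrier counted from the separated molecules, wherever nothing else is named. The blind forecast that the substituted carbon at oxygen path would have the lower barrier does not hold: the barrier in electronic energy above the separated molecules at ωB97M-V/def2-TZVP//B3LYP-D3(BJ)/def2-SVP in the gas phase on the substituted carbon at oxygen path, 10.9 kcal/mol, and that on the substituted carbon at carbon path, 11.1 kcal/mol, are about the same.

Now the saddle points themselves, one pairing at a time. At both transition states the reacting atoms form a ring of five atoms. Progress along each new bond comes from bond orders, and the bond orders are of Wiberg's kind, in the IAO basis, at B3LYP-D3(BJ)/def2-SVP.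

Take the pairing of C2 with C4. The saddle point shows lengths of 2.25 Å for C4-C2 and 2.00 Å for O5-C7 at the transition state of the substituted carbon at carbon path. C4-C2 stands at 30% of its change in bond order, and O5-C7 stands at 33% of its change in bond order. O5-C7 and C4-C2 are about equally far along at the transition state of the substituted carbon at carbon path.

Now the pairing of C7 with C4. Its saddle point has lengths of 2.19 Å for C4-C7 and 2.04 Å for O5-C2 at the transition state of the substituted carbon at oxygen path. C4-C7 stands at 35% of its change in bond order, and O5-C2 stands at 32% of its change in bond order.

Both pairings on one question, the place of the saddle point along the path: the transition state is early in both paths.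

Back to the barriers, side by side: the barrier in electronic energy above the separated molecules at ωB97M-V/def2-TZVP//B3LYP-D3(BJ)/def2-SVP in the gas phase of the substituted carbon at carbon path and that of the substituted carbon at oxygen path lie 0.2 kcal/mol apart, which counts as about the same. The substituted carbon at oxygen path and the substituted carbon at carbon path lie too close to name a winner.

Now the products. The reaction energy in electronic energy between the separate, relaxed molecules of the two sides at ωB97M-V/def2-TZVP//B3LYP-D3(BJ)/def2-SVP in the gas phase on the substituted carbon at carbon path, -51.8 kcal/mol, is lower than that on the substituted carbon at oxygen path, -49.4 kcal/mol.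

A second look at the barriers: the barrier in electronic energy above the separated molecules at B3LYP-D3(BJ)/def2-SVP in the gas phase on the substituted carbon at oxygen path, 6.2 kcal/mol, and that on the substituted carbon at carbon path, 6.8 kcal/mol, are about the same.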